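How far does the barrier of a step like this one depend on the way it is calculated, and what do I allow for on the next step of its kind?

Start from the drawing, `C[CH:6]=O.[H]/N=[C:7](\N)[CH:5]=O>>[H]/N=[C:7](\N)[C:6](C)=O.O=[CH2:5]`: a methyl group and a carbonyl oxygen sit on C6, and an imino group and an amino group sit on C7. Sorted by what happens to the bonds, this step stands with steps that start from two molecules, from a public data set, recomputed alike, in which likewise a carbon-carbon bond forms, a carbon-hydrogen bond forms, a carbon-carbon bond breaks and a carbon-hydrogen bond breaks. Membership goes by the changing bonds and by which of them share an atom, not by what else the molecules bear; the largest member has 10 non-hydrogen atoms.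

One reactant is acetaldehyde, `C[CH:6]=O`; C6 is its carbonyl carbon, and H6 is the aldehyde hydrogen on that carbon. The other reactant is `[H]/N=[C:7](\N)[CH:5]=O`, in which C7 is bonded to C5, the carbon of a formyl group that bears one hydrogen and a doubly bonded oxygen. Two bonds break: C6-H6 and C7-C5. Two bonds form: H6-C5 and C6-C7. At the saddle point, C6, H6, C5 and C7 make a ring of four atoms. The new C6-C7 bond gives the ketone `[H]/N=[C:7](\N)[C:6](C)=O`, where C6 bears the methyl group, its oxygen and C7. The new H6-C5 bond gives formaldehyde, `[CH2:5]=O`, where C5 bears two hydrogens and its oxygen.

The geometries come from B3LYP-D3(BJ)/def2-SVP; the barriers, electronic energies in the gas phase, count from the separated molecules. This step's barrier is 74.9 kcal/mol at M06-2X/def2-TZVP and 76.1 kcal/mol at ωB97M-V/def2-TZVP: it moves by +1.2 kcal/mol. Its class, 86 steps computed alike, has a median of +1.5 kcal/mol for that change, with eight of ten from +0.8 kcal/mol to +1.9 kcal/mol: this step lies inside that span. For a next step of this class computed alike, add the class's median to its barrier at M06-2X/def2-TZVP and allow 0.7 kcal/mol either way for the barrier at ωB97M-V/def2-TZVP: the sum lay that near in eight of ten or more of the steps counted. 1.2 kcal/mol is this step's miss with nothing added, 0.3 kcal/mol its miss with the median added (74.9 kcal/mol gives 76.4 kcal/mol, against 76.1 kcal/mol at ωB97M-V/def2-TZVP); the second is within the allowance. This step belongs to the 86 steps counted.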